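Let us put the step on the board: `c1csc([C:2]#[N+:4][O-:1])c1.N#C/[CH:9]=[CH:8]/Cl>>N#C[C@H:9]1[C:2](c2cccs2)=[N:4][O:1][C@@H:8]1Cl`. We begin with the groups on the reacting atoms. C2 carries a thiophene ring and is bonded to N4, and N4 carries O1; as drawn, N4 bears a formal positive charge and O1 a formal negative one. In the other molecule, C9 carries a cyano group, C8 carries a chlorine atom, and each of these two carbons also bears one hydrogen. Partner A is `[O-:1][N+:4]#[C:2]c1cccs1`, which bears O1, C2 and N4, and partner B is `N#C/[CH:9]=[CH:8]/Cl`, which bears C8 and C9.

The step drawn here, read from left to right, is a 1,3-dipolar cycloaddition of a nitrile oxide to an alkene.

What has to change? C2-C9 forms and O1-C8 forms, and these closures give a ring made of O1, N4, C2, C9 and C8. C9-C8 drops to a single bond, and the drawing takes C2-N4 from triple to double. This leaves us with several open questions. How far apart are the reacting atoms at the saddle point? Do the two new bonds come on evenly? Which partner gives electrons, and what does it cost to bend each partner into shape?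

The reacting atoms form a ring of five atoms at the transition state, and the optimised structure has C2-C9 at 2.19 Å and O1-C8 at 2.13 Å at the transition state. For comparison, we write down C2-C9 at 1.53 Å at the product end of the path and O1-C8 at 1.40 Å.

Now we need a yardstick for bond change: charges are IAO charges and bond orders are Wiberg bond orders in the IAO basis, at B3LYP-D3(BJ)/def2-SVP. The bond order of C2-C9 at the transition state, 0.30, and that of O1-C8, 0.30, are about the same. On average the two forming bonds stand at 30% of their change in bond order at the transition state, and the step has a synchronicity of 0.96 at the transition state. The existing bonds of the ring show a bond order of 2.03 for C2-N4 at the transition state, a bond order of 1.47 for C9-C8 and a bond order of 1.38 for O1-N4. The transition state is early, and along the path the bonds change in one stage.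

Which way does charge go? Partner A has given up 0.05 e of charge at the transition state, and partner B has taken up 0.05 e of charge at the transition state.

Next come the energies. Unless the sentence names something else, read every energy as electronic energy at ωB97M-V/def2-TZVP on geometries from B3LYP-D3(BJ)/def2-SVP in the gas phase and every barrier as measured from the separated molecules. For the cost of bending the partners, the electronic distortion energy of partner A at B3LYP-D3(BJ)/def2-SVP in the gas phase, 21.0 kcal/mol, is larger than that of partner B, 6.8 kcal/mol. Against that cost stands an electronic interaction energy of -19.3 kcal/mol between the two distorted partners at the transition state at B3LYP-D3(BJ)/def2-SVP in the gas phase.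

How high is the climb from the separated molecules? The calculation gives a barrier of 11.4 kcal/mol in electronic energy above the separated molecules at ωB97M-V/def2-TZVP//B3LYP-D3(BJ)/def2-SVP in the gas phase.

And where does the step end? It ends at a reaction energy of -48.4 kcal/mol in electronic energy between the separate, relaxed molecules of the two sides at ωB97M-V/def2-TZVP//B3LYP-D3(BJ)/def2-SVP in the gas phase.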